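Question: what does the step `C[C:5]#[N+:9][C-:4](c1cccc([N+](=O)[O-])c1)[CH:3]=[CH2:8]>>C[C:5]1=[N:9][C:4](c2cccc([N+](=O)[O-])c2)=[CH:3][CH2:8]1` demand of its bonds, where does its transition state lie, and how high is its barrier?

On the left, C5 carries a methyl group and is triple-bonded to N9, which bears the formal positive charge. N9 is joined to C4, which bears the formal negative charge. C4 carries a phenyl ring with a nitro group in the meta position, and it also carries the vinyl group made up of C3 and C8. C3 has one hydrogen, and C8 is a methylene end with two hydrogens. The two atoms at the ends of this chain, C5 and C8, have no bond to each other on the left. The product on the right holds a five-membered ring.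

The drawing requires one new bond: C5-C8 forms. C3-C8 drops to a single bond, and C4-C3 rises to a double bond. C5-N9 is drawn triple on the left and double on the right.

As drawn, from left to right, this step is a 1,5-electrocyclisation of a C-vinyl nitrile ylide.

The charges are IAO charges and the bond orders are of Wiberg's kind, in the IAO basis, at B3LYP-D3(BJ)/def2-SVP.

How long is the new bond at the saddle point, and how far has it come? The optimised structure has a C5-C8 distance of 2.42 Å at the transition state, with a bond order of 0.31 for C5-C8. C5-C8 has made 25% of its change in bond order.

And the three bonds of the chain? Here the calculation finds a bond order of 1.60 for C3-C8, a bond order of 1.30 for C4-C3 and a bond order of 1.97 for C5-N9.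

What charges do the two atoms of the new bond carry on the way there? C5 has a charge of 0.03 e on C5 at the reactant end of the path and a charge of 0.09 e on C5 at the transition state. C8 has a charge of -0.31 e on C8 at the reactant end of the path and a charge of -0.32 e on C8 at the transition state.

Where does this point lie between the two ends? This is an early transition state, and the path runs in one stage.

Now the energies. Barriers are counted from the reactant at its lowest located minimum; unless something else is named they are given in electronic energy, in the gas phase, at ωB97M-V/def2-TZVP//B3LYP-D3(BJ)/def2-SVP.

How high is the climb? The calculation gives a barrier in electronic energy above the reactant at its lowest located minimum at ωB97M-V/def2-TZVP//B3LYP-D3(BJ)/def2-SVP in the gas phase that comes to 8.9 kcal/mol.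

Where does the step end? It closes with a -52.6 kcal/mol reaction energy in electronic energy between the separate, relaxed molecules of the two sides at ωB97M-V/def2-TZVP//B3LYP-D3(BJ)/def2-SVP in the gas phase.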